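What could the forecaster see? It had the structures, the bonds that change, the level and the medium; it had no number from the calculation. Every energy and every length of the step lay out of its sight. The drawing comes to this: `C[n:3]1[n:1][n:8][c:9](-c2ccc(-c3cccc(C(F)(F)F)c3)o2)[n:4]1>>C[N-:3][N+:4]#[C:9]c1ccc(-c2cccc(C(F)(F)F)c2)o1.[N:1]#[N:8]`. The step drawn here, read from left to right, is a loss of dinitrogen from a 2,5-disubstituted tetrazole to a nitrile imine.

The reactant holds a five-membered ring of four nitrogens and one carbon. A methyl group sits on N3. C9 carries a furan ring, and that furan carries a benzene ring with a trifluoromethyl group. As drawn, C9-N8 and N3-N1 break. N1 and N8 leave as dinitrogen, while C9, N4 and N3 stay behind in the nitrile imine.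

What has to be known about the climb? The forecaster reasoned that the ring would have to give up its stabilisation on the way up. It argued that the nitrile imine would be a high-energy dipole. The furan ring on C9 should spread that dipole and lower the cost. The loss of dinitrogen was expected to make the step tolerable. That release should also pull the transition state toward the middle of the path. From these items the forecaster inferred a figure for the barrier.

What has to be known about the geometry? The forecaster reasoned that C9-N8 would be the more advanced bond, since the carbon end would gain the aryl conjugation. It mistakenly thought that this bond would be the weaker one to begin with, though a ring C-N bond is normally stronger than a comparable N-N bond. It expected N3-N1 to lag slightly. The forecaster pictured both bonds as stretched and the new triple bonds as partly formed. It judged the transition state to be central.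

Each of these items now needs its number, and energies need a convention. Energies are given in electronic energy with zero-point energy at ωB97M-V/def2-TZVP//B3LYP-D3(BJ)/def2-SVP in the gas phase, unless something else is named, and a barrier is counted from the minimum at the reactant end of the path. What does the step cost from end to end? The calculation assigns the step a reaction energy of 19.2 kcal/mol in electronic energy with zero-point energy between the minima at the two ends of the path at ωB97M-V/def2-TZVP//B3LYP-D3(BJ)/def2-SVP in the gas phase. How high is the pass on the way there? The climb comes out as a 47.9 kcal/mol barrier in electronic energy with zero-point energy above the minimum at the reactant end of the path at ωB97M-V/def2-TZVP//B3LYP-D3(BJ)/def2-SVP in the gas phase. The blind forecast of 42.0 kcal/mol for the barrier in electronic energy with zero-point energy above the minimum at the reactant end of the path at ωB97M-V/def2-TZVP//B3LYP-D3(BJ)/def2-SVP in the gas phase lies 5.9 kcal/mol under the calculated value.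

Is there a resting point along the way? The path runs in one stage.

Now the lengths, one bond at a time. The path opens with a C9-N8 distance of 1.36 Å at the reactant end of the path; next comes a C9-N8 distance of 1.81 Å at the transition state. The forecast of 2.05 Å for C9-N8 is 0.24 Å longer than the calculated value. The other breaking bond needs the same two figures. The calculation has an N3-N1 distance of 1.33 Å at the reactant end of the path and then an N3-N1 distance of 2.11 Å at the transition state. On this bond, the forecast of 1.95 Å for N3-N1 is 0.16 Å shorter than the calculated value.

Lengths are one measure; charges and bond orders are another. The charges are IAO charges and the bond orders are of Wiberg's kind, in the IAO basis, at B3LYP-D3(BJ)/def2-SVP. What happens on the atom that ends up as the anionic nitrogen? Its record runs from a charge of 0.15 e on N3 at the reactant end of the path to a charge of -0.15 e on N3 at the transition state. The ring carbon shows a charge of 0.16 e on C9 at the reactant end of the path and then a charge of 0.08 e on C9 at the transition state.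

What do the bond orders say of the two bonds that break? The bond order of C9-N8 at the transition state, 0.53, is larger than that of N3-N1, 0.36. The ring bonds that stay need reading as well: the calculation shows a bond order of 1.81 for C9-N4 at the transition state, a bond order of 2.49 for N1-N8 and a bond order of 1.44 for N4-N3.

How far along the path, then, does the transition state stand? C9-N8 has made 61% of its change in bond order, and N3-N1 has made 73% of its change in bond order. The blind forecast that C9-N8 would be the more advanced bond does not hold: N3-N1 is ahead. The two breaking bonds have made 67% of their change in bond order on average. The blind forecast that the transition state would be central does not hold: the transition state is late.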